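The bonds to make in `CC(C)[C:5]#[N+:9][O-:8].CCC[C:2]#[N:4]>>CCC[c:2]1[o:8][n:9][c:5](C(C)C)[n:4]1` are C5-N4 and O8-C2. No bond has to break completely: the atoms of C5-N9 and N4-C2 start out triple-bonded and stay joined in the new five-membered ring of the product, and N9-O8 stays joined as well. C5 carries the isopropyl group, C2 carries the propyl chain, and the formal charges sit on N9 and O8. As drawn, from left to right, this step is a 1,3-dipolar cycloaddition of a nitrile oxide to a cyano group.

As a synthetic chemist, I want one number for this step, and the word barrier hides several. How high is the climb to the saddle point? What becomes of that height when heat and vibration enter the energy? And where does the count start: with the two molecules apart, or with the two already side by side?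

Unless something else is named, an energy here is an electronic energy at ωB97M-V/def2-TZVP on geometries from B3LYP-D3(BJ)/def2-SVP in the gas phase and a barrier is counted from the separated molecules. On that footing, the step has a barrier of 12.6 kcal/mol in electronic energy above the separated molecules at ωB97M-V/def2-TZVP//B3LYP-D3(BJ)/def2-SVP in the gas phase.

Now for the other kinds of energy, one at a time. Zero-point energy comes next, giving a barrier of 13.2 kcal/mol in electronic energy with zero-point energy above the separated molecules at ωB97M-V/def2-TZVP//B3LYP-D3(BJ)/def2-SVP in the gas phase. Enthalpy then gives a barrier of 12.8 kcal/mol in enthalpy above the separated molecules at ωB97M-V/def2-TZVP//B3LYP-D3(BJ)/def2-SVP in the gas phase. Free energy brings a barrier of 25.5 kcal/mol in free energy (harmonic, 1 atm) above the separated molecules at ωB97M-V/def2-TZVP//B3LYP-D3(BJ)/def2-SVP in the gas phase.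

Grimme's treatment of low modes gives each vibration an entropy between that of a harmonic oscillator and that of a free rotor, the softer the vibration the closer to the rotor, while zero-point energy and enthalpy stay harmonic. That treatment gives a barrier of 26.4 kcal/mol in free energy (low modes after Grimme, 1 atm) above the separated molecules at ωB97M-V/def2-TZVP//B3LYP-D3(BJ)/def2-SVP in the gas phase.

The standard state is the remaining choice. The harmonic treatment, on the molar scale, gives a barrier of 23.6 kcal/mol in free energy (harmonic, 1 M) above the separated molecules at ωB97M-V/def2-TZVP//B3LYP-D3(BJ)/def2-SVP in the gas phase. Grimme's low modes, on that same scale, give a barrier of 24.5 kcal/mol in free energy (low modes after Grimme, 1 M) above the separated molecules at ωB97M-V/def2-TZVP//B3LYP-D3(BJ)/def2-SVP in the gas phase.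

What about the starting point? The other place to begin counting is the complex of the two partners. From that minimum, the saddle point stands at a barrier of 19.0 kcal/mol in electronic energy above the complex of the two partners at ωB97M-V/def2-TZVP//B3LYP-D3(BJ)/def2-SVP in the gas phase. In free energy, the same start gives a barrier of 22.1 kcal/mol in free energy (harmonic, 1 atm) above the complex of the two partners at ωB97M-V/def2-TZVP//B3LYP-D3(BJ)/def2-SVP in the gas phase. How far apart do the two starting points lie? Counted from the complex of the two partners the barrier in electronic energy at B3LYP-D3(BJ)/def2-SVP in the gas phase is 8.1 kcal/mol higher than counted from the separated molecules. Keep basis-set superposition in mind: with a double-zeta basis, partners that sit close use each other's basis functions, so the complex and the saddle point both come out a few kcal/mol too low relative to the separated molecules.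

Where does the step lead? The step ends with a -47.3 kcal/mol reaction energy in electronic energy between the minima at the two ends of the path at B3LYP-D3(BJ)/def2-SVP in the gas phase. The calculation also gives a -52.6 kcal/mol reaction energy in electronic energy between the minima at the two ends of the path at ωB97M-V/def2-TZVP//B3LYP-D3(BJ)/def2-SVP in the gas phase.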